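Two groups stand beside the reacting atoms in `C=CC[N+:1](=[CH2:7])[O-:9].c1ccc([C:2]#[CH:8])nc1>>C=CC[N:1]1[CH2:7][C:2](c2ccccn2)=[CH:8][O:9]1`: an allyl group on the nitrogen N1 of the nitrone, and a pyridine ring on the alkyne carbon C2, attached through the ring carbon next to the ring nitrogen. As drawn, from left to right, this step is a 1,3-dipolar cycloaddition of a nitrone to an alkyne. In `C=CC[N+:1](=[CH2:7])[O-:9]`, N1 carries a formal positive charge and has three neighbours: the methylene carbon of the allyl group, the carbon C7, to which it is double-bonded, and O9, to which it is single-bonded. O9 carries a formal negative charge and has N1 as its sole neighbour. C7 bears two hydrogens and has N1 as its sole heavy neighbour. In `[CH:8]#[C:2]c1ccccn1`, the triple bond C2-C8 ends at C8, which bears one hydrogen, and C2 bears the pyridine ring. The labels fix which atoms become joined: C7 of the nitrone meets C2, the substituted alkyne carbon, and O9 meets C8, the carbon with the hydrogen. C7-C2 forms, and O9-C8 forms. C7-N1 drops to a single bond. C2-C8, a triple bond in the alkyne, is a double bond in the product. The carbon-carbon double bond of the allyl group and the pyridine ring stand unchanged as drawn. The product `C=CC[N:1]1[CH2:7][C:2](c2ccccn2)=[CH:8][O:9]1` holds a new five-membered ring made up of N1, C7, C2, C8 and O9. N1 and O9 are neutral in it, with the allyl group still on N1 and the pyridine ring still on C2.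
Gas phase, electronic energies, barriers from the separated molecules; the geometries come from B3LYP-D3(BJ)/def2-SVP. From M06-2X/def2-TZVP to ωB97M-V/def2-TZVP this step's barrier goes from 11.1 kcal/mol to 10.0 kcal/mol: by -1.1 kcal/mol. Of its class 194 steps are computed alike: for them that move has a median of -1.2 kcal/mol, and eight of ten lie between -1.9 kcal/mol and -0.8 kcal/mol: this step lies inside that span. A next step of this class computed alike: its barrier at M06-2X/def2-TZVP plus the class's median, give or take 0.7 kcal/mol, is what to expect at ωB97M-V/def2-TZVP: it held in eight of ten or more of these steps. Held against this step: the sum, 9.9 kcal/mol, lies 0.1 kcal/mol from the barrier at ωB97M-V/def2-TZVP, 10.0 kcal/mol: inside the allowance.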